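`C[C:3]1(C)[CH:7]=[CH:9][C:2]([N+](=O)[O-])=[CH:4][S:1]1`

Let us start with what is drawn on the board. C3 carries two methyl groups and is bonded to S1 and C7. S1 is also bonded to C4, a ring carbon with a single hydrogen. C2 carries the nitro group and sits between C4 and C9.

We write the step as `C[C:3]1(C)[CH:7]=[CH:9][C:2]([N+](=O)[O-])=[CH:4][S:1]1>>C[C:3](C)=[CH:7]/[CH:9]=[C:2](/[N+](=O)[O-])[CH:4]=[S:1]`.

The step drawn here, read from left to right, is a six-electron ring opening of a 2H-thiopyran, in which the bond from sulfur to the saturated ring carbon breaks, to an open-chain thiocarbonyl compound with a cis middle double bond.

Reading the two sides against each other, S1-C3 breaks. S1-C4, C3-C7 and C9-C2 each rise to a double bond, while C7-C9 and C2-C4 each drop to a single bond.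

What should this cost? We have a blind forecast on the board, made from the structures alone. The forecaster reasoned that a carbon-sulfur double bond would be weak because of poor overlap between the sulfur and carbon p orbitals. It concluded that making one from a sulfur single bond would be costly. The forecaster argued that the alkene at C3 and the extended conjugation would repay part of that cost. The nitro group was expected to ease the climb by stabilising a polarised transition state. The forecaster concluded that the open thiocarbonyl compound would lie above the ring, and it judged that the barrier would be that of a thermal opening running uphill.

Now we need a convention for the energies: the level is ωB97M-V/def2-TZVP//B3LYP-D3(BJ)/def2-SVP in the gas phase, the energies are given in electronic energy and a barrier is counted from the reactant at its lowest located minimum, unless something else is named.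

For the climb to the saddle point, the calculation gives a 30.0 kcal/mol barrier at ωB97M-V/def2-TZVP//B3LYP-D3(BJ)/def2-SVP in the gas phase, in electronic energy, above the reactant at its lowest located minimum.

The blind forecast of 29.0 kcal/mol for the barrier in electronic energy above the reactant at its lowest located minimum at ωB97M-V/def2-TZVP//B3LYP-D3(BJ)/def2-SVP in the gas phase lies 1.0 kcal/mol under the calculated value and counts as a hit.

Let us keep this saddle point and change the kind of energy. With vibrations at their zero point, we have a 28.5 kcal/mol barrier at ωB97M-V/def2-TZVP//B3LYP-D3(BJ)/def2-SVP in the gas phase, in electronic energy with zero-point energy, above the reactant at its lowest located minimum. The next entry on the board is a 28.6 kcal/mol barrier at ωB97M-V/def2-TZVP//B3LYP-D3(BJ)/def2-SVP in the gas phase, in enthalpy, above the reactant at its lowest located minimum.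

The next quantity is the one that enters the rate constant of a step: what it costs to reach the saddle point from the reactant once thermal motion and disorder are counted.

Here we write down a 28.3 kcal/mol barrier at ωB97M-V/def2-TZVP//B3LYP-D3(BJ)/def2-SVP in the gas phase, in free energy (harmonic, 1 M), above the reactant at its lowest located minimum. Treating the low modes differently, we get a 28.2 kcal/mol barrier at ωB97M-V/def2-TZVP//B3LYP-D3(BJ)/def2-SVP in the gas phase, in free energy (low modes after Grimme, 1 M), above the reactant at its lowest located minimum.

Next we hold the geometries still and change the method. With the saddle point and the minima on both sides kept as optimised at B3LYP-D3(BJ)/def2-SVP, the barrier in electronic energy above the reactant at its lowest located minimum in the gas phase comes to 22.2 kcal/mol at B3LYP-D3(BJ)/def2-SVP, 27.9 kcal/mol at M06-2X/6-311+G(d,p), 27.4 kcal/mol at ωB97X-D/6-311+G(d,p) and 30.0 kcal/mol at ωB97M-V/def2-TZVP.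

The surrounding medium is the last thing we vary.

The barrier, counted from the reactant at its lowest located minimum, moves by 0.8 kcal/mol on the way from the gas phase into the SMD (solvation model based on density) continuum model of acetonitrile, at B3LYP-D3(BJ)/def2-SVP, in electronic energy: the two values count as about the same.

Where does the step lead? We find a 26.2 kcal/mol reaction energy at ωB97M-V/def2-TZVP//B3LYP-D3(BJ)/def2-SVP in the gas phase, in electronic energy, between the minima at the two ends of the path. The board then takes a 20.7 kcal/mol reaction energy at ωB97M-V/def2-TZVP//B3LYP-D3(BJ)/def2-SVP in the gas phase, in electronic energy, between the reactant and the product, each at its lowest located minimum.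

The blind forecast of 12.0 kcal/mol for the reaction energy in electronic energy between the reactant and the product, each at its lowest located minimum at ωB97M-V/def2-TZVP//B3LYP-D3(BJ)/def2-SVP in the gas phase lies 8.7 kcal/mol under the calculated value.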